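Student: Given `Brc1c(c(/C=N/c2cc3c([nH]cc3)cc2)[c:9]([O-:4])c(c1)OCC)Br.[CH2:6](c1ccc(F)cc1)[Br:3]>>[O:4]([CH2:6]c1ccc(cc1)F)[c:9]1c(cc(c(Br)c1/C=N/c1cc2c([nH]cc2)cc1)Br)OCC.[Br-:3]`, which bonds change in this step, and how high is its barrier?

Tutor: The drawing demands two things: O4-C6 has to form and C6-Br3 has to break. Now look at the atoms involved. O4 is the negatively charged oxygen on the ring carbon C9 of the substrate. One ring neighbour of C9 bears the ethoxy group, and the other bears the carbon of a carbon-nitrogen double bond. C6 is a methylene carbon in the fluorobenzyl bromide, bonded to Br3 and to a fluorine-bearing benzene ring. The change drawn is a displacement of halide from an alkyl halide by an aryloxide. In the product, O4 is bonded to both C9 and C6, and Br3 stands apart as a bromide ion.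

Here are the open questions. How far apart are O4 and C6 at the saddle, and how far has C6-Br3 stretched there? What is the bond order of C9-O4, which ties the oxygen to its ring? Which partner gives electrons? And how large is the barrier?

Take the pictures side by side. In the reactant, the fluorobenzyl bromide has a C6-Br3 distance of 1.99 Å in the path's first minimum. At the transition state, the calculation has 2.06 Å for O4-C6 and 2.48 Å for C6-Br3 at the saddle point. In the product, the optimised structure has an O4-C6 length of 1.45 Å in the path's last minimum.

Distances describe the geometry; for the bonding itself, Wiberg bond orders and charges stem from GFN2-xTB. The transition state has a bond order of 0.26 for O4-C6 in the transition state and a bond order of 0.49 for C6-Br3. The oxygen's tie to its ring carbon stands at a bond order of 1.37 for C9-O4.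

Which way does charge go between the two partners? The substrate has given up charge at the transition state, and the fluorobenzyl bromide has taken up charge at the saddle point.

That leaves the height. The neural network potential OrbMol v2 supplied both energies and geometries. For this last question, numbers mean gas-phase electronic energy, counted from the partners' complex, where nothing else is named. The two partners face a 13.8 kcal/mol barrier. A single starting conformer lies behind the barrier. The potential imitates ωB97M-V/def2-TZVPD.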